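Which bonds have to be made and broken here? Read the labels in `CC(C)O[C@@H:1]1[CH2:4][C:7](c2ccccc2)=[N:9]1>>CC(C)O/[CH:1]=[N:9]\[C:7](c1ccccc1)=[CH2:4]` and trust nothing else. C4-C1 breaks, and that is the one bond that goes; no pair of atoms becomes newly bonded. C4-C7 rises to a double bond. N9-C1 rises to a double bond. C7-N9 drops to a single bond. Check that against the drawing: on the left C7 carries its double bond to N9, on the right C7 carries its double bond to C4, and N9 has its double bond to C1.

The step drawn here, read from left to right, is a four-electron ring opening of a 1-azetine.

The left-hand structure, `CC(C)O[C@@H:1]1[CH2:4][C:7](c2ccccc2)=[N:9]1`, holds a four-membered ring; the right-hand one, `[CH2:4]=[C:7](/[N:9]=[CH:1]\OC(C)C)c1ccccc1`, has lost that ring. The phenyl group sits on C7 on both sides of the arrow, and the isopropoxy group sits on C1 on both sides. C1 keeps its one hydrogen and C4 its two. No hydrogen moves, then.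

A drawing carries no energies, so the terms need pinning down. Here they are: what follows is electronic energy at B3LYP-D3(BJ)/def2-SVP in the gas phase wherever nothing else is named, with each barrier counted from the minimum at the reactant end of the path. By bond order is meant the Wiberg bond order in the IAO basis.

Where, on the way through the bond changes, does the transition state lie? The transition state lies at 48% of the stretch of the path in which the bonds change. Take C4-C1 at that point: how long is it, and what bond order does it still have? At 48% of the stretch of the path in which the bonds change the electronic energy at B3LYP-D3(BJ)/def2-SVP in the gas phase is 34.5 kcal/mol above the minimum at the reactant end of the path, with C4-C1 at 2.17 Å (bond order 0.48). Does C4-C1 pass the middle of its own change there? C4-C1 reaches half of its change at 48% of the stretch of the path in which the bonds change. And how far has the bond change as a whole come at this saddle point? Judged by how far the bond change has come at the transition state, 51% (under 40% early, over 60% late), the transition state is central; the per cent of the stretch says where it lies on the way, which is another measure.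

How high is the barrier of this step, and what does a second level make of it? The calculation has a barrier in electronic energy above the minimum at the reactant end of the path at B3LYP-D3(BJ)/def2-SVP in the gas phase that comes to 34.5 kcal/mol. Right beside it stands a barrier in electronic energy above the minimum at the reactant end of the path at ωB97M-V/def2-TZVP//B3LYP-D3(BJ)/def2-SVP in the gas phase that comes to 38.4 kcal/mol. The path runs in one stage.

Beyond the barrier, is C4-C1 gone, or does some bond order remain? At 97% of the stretch of the path in which the bonds change the electronic energy at B3LYP-D3(BJ)/def2-SVP in the gas phase is 13.5 kcal/mol above the minimum at the reactant end of the path, with C4-C1 at 2.54 Å (bond order 0.08). At 97% of that stretch the path is not yet at its end: the energy there lies 22.7 kcal/mol above the minimum at the product end of the path. The step as drawn comes with a -9.2 kcal/mol reaction energy in electronic energy between the minima at the two ends of the path at B3LYP-D3(BJ)/def2-SVP in the gas phase.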